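Question: which bonds change between the labelled atoms of this step, and what margin belongs on its computed barrier for a further step of the same class? The step as drawn is `CC(C)O[C:6](=[CH2:8])[CH-:1][N+:9](C)=[CH2:4]>>CC(C)O[C:6]1=[CH:1][N:9](C)[CH2:4][CH2:8]1`. The step drawn here, read from left to right, is a 1,5-electrocyclisation of a C-vinyl azomethine ylide.

C8 and C4 are the two methylene ends of the reactant `[CH2:8]=[C:6]([CH-:1][N+:9](=[CH2:4])C)OC(C)C`. C8 is doubly bonded to C6, which bears an isopropoxy group and is joined to C1. C4 is doubly bonded to N9, which bears a methyl group and the formal positive charge. C1 stands between C6 and N9, bears one hydrogen and carries the formal negative charge. The one new bond is C4-C8. C6-C8 drops to a single bond, N9-C4 drops to a single bond, and C1-C6 rises to a double bond. The product `CC(C)O[C:6]1=[CH:1][N:9](C)[CH2:4][CH2:8]1` is a five-membered ring of one nitrogen and four carbons. C1 and N9 bear no formal charge there.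

Barriers are told in electronic energy, at B3LYP-D3(BJ)/def2-SVP; a solvent model enters by single points alone, on the geometries optimised in the gas phase; each barrier stands above the reactant at its lowest located minimum. The barrier of this step is 11.4 kcal/mol in a conductor-like polarizable continuum model of acetonitrile, 11.2 kcal/mol in the SMD (solvation model based on density) continuum model of acetonitrile, a shift of -0.2 kcal/mol with the change of model. Taking the 169 counted steps of the class together, the median shift of the barrier is -0.5 kcal/mol; eight of ten lie between -0.6 kcal/mol and -0.3 kcal/mol; this step is one of the counted; it lies above that span. For a further step that belongs to this class, take 0.5 kcal/mol off its barrier in the conductor-like model of acetonitrile to estimate the one in the SMD model of acetonitrile; the margin on that is 0.2 kcal/mol, the span's greatest distance from the median; such a margin leaves each model's own error aside. Taking this step as the case, 11.4 kcal/mol less 0.5 kcal/mol is 10.9 kcal/mol, while the SMD model of acetonitrile gives 11.2 kcal/mol, and that leaves 0.3 kcal/mol, outside the margin; with nothing taken off the gap would be 0.2 kcal/mol: on this step the rule does worse than leaving the barrier as it is.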